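`O=C[C:7]([CH:5]=[CH2:1])=[CH2:4].C/[N:8]=[CH:3]/C1OCCO1`

Which groups sit on or next to the reacting atoms? The imine `C/[N:8]=[CH:3]/C1OCCO1` is the same in all four members, with a methyl group on N8 and a dioxolane ring on C3. On the diene, C1 and C4 are both bare methylene ends. Its one group stands on C7, which is bonded directly to C4 and to C5. Drawn for the formyl member, the reaction is `O=C[C:7]([CH:5]=[CH2:1])=[CH2:4].C/[N:8]=[CH:3]/C1OCCO1>>C[N:8]1[CH2:4][C:7](C=O)=[CH:5][CH2:1][C@@H:3]1C1OCCO1`.

Which bonds change? Two bonds form, C1-C3 and C4-N8, and the reacting atoms make up a ring of six atoms. As drawn, C3-N8, C1-C5 and C7-C4 each drop to a single bond, and C5-C7 rises to a double bond.

What differs between the members? Only the group on C7. In `[CH2:1]=[CH:5][C:7](=[CH2:4])F` and `[CH2:1]=[CH:5][C:7](=[CH2:4])Cl` a single halogen atom sits there, fluorine in the fluoro member and chlorine in the chloro member. In `[CH2:1]=[CH:5][C:7](=[CH2:4])C=O` and `[CH2:1]=[CH:5][C:7](=[CH2:4])C(F)(F)F` a carbon sits there, the carbonyl carbon of the formyl group or the carbon of the trifluoromethyl group with its three fluorines. In every member the group stands one bond from C4, which takes up N8, and two bonds from C1, which takes up C3.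

What order of barriers might the structures point to? The forecaster reasoned that the ranking would depend on how each group tunes the donor ability of the diene. Halogens on C7 were taken to pull inductively and, mistakenly, to donate toward C1, when their donation in fact goes to C4. The forecaster judged that chlorine would be the better net donor (probably a mistake, as that is usually fluorine), with the lowest barrier of the four and the fluoro member close behind. The formyl group was mistakenly thought to drain density from C1 and to lose conjugation at extra cost, which would leave it third; in fact it drains mainly C4 and is still conjugated in the product, with C5-C7. The trifluoromethyl group should withdraw strongly with no compensating conjugation, and it should carry the highest barrier.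

How high are the barriers? Unless the sentence names something else, read every energy as electronic energy at ωB97M-V/def2-TZVP on geometries from B3LYP-D3(BJ)/def2-SVP in the gas phase and every barrier as measured from the separated molecules. The members are compared by their endo transition states, and the exo ones are left out. The blind forecast that the barriers would rise in the order the chloro member, the fluoro member, the formyl member and the trifluoromethyl member does not hold: in rising order of the barrier in electronic energy above the separated molecules at ωB97M-V/def2-TZVP//B3LYP-D3(BJ)/def2-SVP in the gas phase: the formyl member, 18.5 kcal/mol; the trifluoromethyl member, 21.7 kcal/mol; the chloro member, 25.5 kcal/mol; the fluoro member, 27.8 kcal/mol. The calculation then gives a range of 9.3 kcal/mol between the lowest and the highest value of the barrier in electronic energy above the separated molecules at ωB97M-V/def2-TZVP//B3LYP-D3(BJ)/def2-SVP in the gas phase in the series. Next to it stands a range of 9.1 kcal/mol between the lowest and the highest value of the barrier in electronic energy above the separated molecules at B3LYP-D3(BJ)/def2-SVP in the gas phase in the series.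

Now the reaction energies. In rising order of the reaction energy in electronic energy between the separate, relaxed molecules of the two sides at ωB97M-V/def2-TZVP//B3LYP-D3(BJ)/def2-SVP in the gas phase: the formyl member, -40.4 kcal/mol; the trifluoromethyl member, -39.1 kcal/mol; the chloro member, -36.9 kcal/mol; the fluoro member, -34.8 kcal/mol. Does the reaction energy go along with the barrier among these four? Among the four members, the reaction energy between the separate, relaxed molecules of the two sides rises with the barrier in electronic energy above the separated molecules at ωB97M-V/def2-TZVP//B3LYP-D3(BJ)/def2-SVP in the gas phase. Attention now moves to the geometry of the saddle points.

Where do the new bonds stand at the saddle point? By bond order is meant the Wiberg bond order in the IAO basis, by charge the IAO charge, at B3LYP-D3(BJ)/def2-SVP. The transition state is early in all four members.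

Take C4-N8, the bond to the nitrogen. In rising order of the length of C4-N8 at the transition state: the formyl member, 1.99 Å; the trifluoromethyl member, 2.09 Å; the chloro member, 2.13 Å, and the fluoro member, 2.14 Å, about the same. Does the C4-N8 distance go along with the barrier? Among the four members, in every pair that differs in both, the lower barrier in electronic energy above the separated molecules at ωB97M-V/def2-TZVP//B3LYP-D3(BJ)/def2-SVP in the gas phase goes with the shorter C4-N8 distance at the transition state; in one further pair the barrier differs though that distance does not. C1-C3 is the next distance to ask about.

The optimised structures have C1-C3 measuring 2.37 Å at the transition state of the formyl member, then C1-C3 measuring 2.22 Å at the transition state of the trifluoromethyl member. Next come C1-C3 measuring 2.15 Å at the transition state of the chloro member and C1-C3 measuring 2.12 Å at the transition state of the fluoro member. And the C1-C3 distance beside the barrier? Among the four members, in every pair that differs in both, the lower barrier in electronic energy above the separated molecules at ωB97M-V/def2-TZVP//B3LYP-D3(BJ)/def2-SVP in the gas phase goes with the longer C1-C3 distance at the transition state; in one further pair the barrier differs though that distance does not. Within single members, the two new bonds can also be set against each other.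

At the transition state of the formyl member, C4-N8 is further along than C1-C3. At the transition state of the trifluoromethyl member, C4-N8 and C1-C3 are about equally far along, and C1-C3 and C4-N8 are about equally far along at the transition state of the chloro member.

What remains is the atom beside the group. C4 is the carbon that takes up N8, and its charge differs from member to member. In rising order of the charge on C4 at the transition state: the fluoro member, -0.24 e; the chloro member, -0.21 e; the trifluoromethyl member, -0.18 e; the formyl member, -0.15 e.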